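Read as drawn, the reaction `[H]/N=[CH:1]/[N:9]=[C:7](O)O>>N=[C:1]=[N:9][CH:7](O)O` has two hydroxy groups on the reacting carbon C7 and, on the reacting carbon C1, the hydrogen H1 and a terminal nitrogen that carries its own hydrogen. Steps of two public data sets, computed anew, with the same pattern of forming, breaking and order-changing bonds between the same elements make up its class.

What is the reactant, `[H]/N=[CH:1]/[N:9]=[C:7](O)O`? It is an open chain of nitrogen, carbon, nitrogen and carbon: the terminal nitrogen, C1, N9 and C7. The terminal nitrogen is doubly bonded to C1, C1 is singly bonded to N9, and N9 is doubly bonded to C7. N9 stands between the two reacting carbons and carries no hydrogen. Apart from N9, C7 is bonded to two oxygens, each of them part of a hydroxy group, and it carries no hydrogen.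

Does any atom carry a formal charge? Neither structure shows one as drawn, and the two structures hold the same atoms.

Which atom changes its partner? H1 does. It is bonded to C1 in the reactant and to C7 in the product. C1-H1 breaks and C7-H1 forms.

What happens to the bonds of the chain? C1-N9 rises to a double bond. C7-N9 drops to a single bond. The double bond between the terminal nitrogen and C1 remains as drawn, as do the two hydroxy groups on C7 and the hydrogen on the terminal nitrogen.

What is new in the product, `N=[C:1]=[N:9][CH:7](O)O`? C1 now stands between two double bonds, one to each nitrogen, and bears no hydrogen. C7 now carries the former H1, N9 and the two hydroxy groups, all by single bonds.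

What shape do the reacting atoms take on the way? At the saddle point C1, N9, C7 and H1 form a ring of four atoms.

Barriers from the minimum at the reactant end of the path, in electronic energy, in the gas phase, on geometries optimised at B3LYP-D3(BJ)/def2-SVP. Between B3LYP/def2-SVP and B3LYP-D3(BJ)/def2-SVP this step's barrier moves by -0.2 kcal/mol: from 69.6 kcal/mol to 69.4 kcal/mol. For that change the class's median is -0.2 kcal/mol over 44 steps computed alike; eight of ten lie between -0.9 kcal/mol and 0.0 kcal/mol; this step lies inside that span. The class's median move, -0.2 kcal/mol, is small: what counts on a next step of this class computed alike is the allowance: the barrier at B3LYP/def2-SVP with the median added came within 0.7 kcal/mol of the barrier at B3LYP-D3(BJ)/def2-SVP in eight of ten or more of these steps. On this step itself 69.6 kcal/mol with the median added gives 69.4 kcal/mol, 0.0 kcal/mol from the 69.4 kcal/mol at B3LYP-D3(BJ)/def2-SVP: within that allowance; taken as it is, the barrier at B3LYP/def2-SVP misses that at B3LYP-D3(BJ)/def2-SVP by 0.2 kcal/mol; this step is itself among the 44 steps counted.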